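`C[S@@:3](=[O:6])[C@:2](C)(c1ccccc1)[CH3:9]`

Look at what sits around the reacting atoms. The sulfur S3 carries a methyl group and the oxygen O6, and it is joined to C2, a carbon that bears a phenyl ring, a plain methyl group and the methyl carbon C9. Here is the reaction as drawn: `C[S@@:3](=[O:6])[C@:2](C)(c1ccccc1)[CH3:9]>>C[S:3][OH:6].C[C:2](c1ccccc1)=[CH2:9]`. The step drawn here, read from left to right, is a sulfoxide syn elimination.

What do you have on the left? One molecule, the sulfoxide `C[S@@](=O)C(C)(C)c1ccccc1`. And on the right? Two molecules. The first is methanesulfenic acid, `C[S:3][OH:6]`, an open chain in which a methyl group sits on S3, S3 is bonded to O6, and O6 carries the former H9. The second is the alkene `[CH2:9]=[C:2](C)c1ccccc1`, in which C2 bears the phenyl ring and a methyl group and is joined to the methylene end C9.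

Which bonds change? H9 passes from C9 to O6: H9-O6 forms and H9-C9 breaks. C2-S3 breaks as well, and that parts the sulfur fragment from the carbon skeleton. C9-C2 rises to a double bond. What about the link between sulfur and oxygen? You see it drawn double on the left and single on the right.

The energies are electronic, in the gas phase; by reaction energy is meant the difference between the separate, relaxed molecules of the two sides; the geometries come from B3LYP-D3(BJ)/def2-SVP and stay the same at both levels. For this step the calculation gives a reaction energy of 3.0 kcal/mol at B3LYP/def2-SVP and of 12.8 kcal/mol at B3LYP-D3(BJ)/def2-SVP: the reaction energy shifts by +9.8 kcal/mol. For this class (87 counted steps), the median shift is +7.5 kcal/mol, with eight of ten between +6.2 kcal/mol and +11.4 kcal/mol; this step, one of those counted, lies inside that span. As to a further step of the class, the reaction energy at B3LYP-D3(BJ)/def2-SVP is estimated as the one at B3LYP/def2-SVP plus 7.5 kcal/mol, give or take 3.9 kcal/mol, that span's farthest reach from its median; the margin tells how well the one level can stand in for the other in this class, not how accurate either is. This step by the rule: 3.0 kcal/mol plus 7.5 kcal/mol comes to 10.5 kcal/mol; the value computed at B3LYP-D3(BJ)/def2-SVP is 12.8 kcal/mol; the two values lie 2.3 kcal/mol apart, inside the margin.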